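The step is drawn as `Fc1cccc(-c2ccc[n:5]c2)c1.[CH2:2]1[O:6][O:1]1>>Fc1cccc(-c2ccc[n+:5]([O-:6])c2)c1.[CH2:2]=[O:1]`. Both ring atoms next to N5 carry hydrogen alone. The aryl ring stands on the ring carbon one atom beyond one of those neighbours, and its fluorine is meta to the bond between the two rings. The partner `[CH2:2]1[O:6][O:1]1` is a three-membered ring of one carbon and two oxygens. O6 is bonded to both O1 and C2, and O1 is also bonded to C2. The step drawn here, read from left to right, is an oxidation of a pyridine at nitrogen to its N-oxide by a dioxirane. Comparing the two sides, N5-O6 forms, O6-O1 breaks and O6-C2 breaks, while O1-C2 rises to a double bond.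

The forecaster reasoned that the pyridine nitrogen was a good nucleophile. It reasoned that a dioxirane without alkyl groups was a strongly electrophilic oxidant. The forecaster expected the fluorinated aryl group to withdraw slightly and to raise the barrier a little. The forecaster concluded that the barrier should be low. On the energy of the whole step, the forecaster argued that a weak oxygen-oxygen bond would be traded for a strong carbonyl double bond and a reasonably strong dative nitrogen-oxygen bond. It expected the step to run downhill.

In what follows, here the level is ωB97M-V/def2-TZVP//B3LYP-D3(BJ)/def2-SVP in the gas phase, energies are told in electronic energy and a barrier is measured from the separated molecules, save where something else is named. In the calculation, the step faces a barrier of 20.9 kcal/mol at ωB97M-V/def2-TZVP//B3LYP-D3(BJ)/def2-SVP in the gas phase, in electronic energy, above the separated molecules. The blind forecast of 12.0 kcal/mol for the barrier in electronic energy above the separated molecules at ωB97M-V/def2-TZVP//B3LYP-D3(BJ)/def2-SVP in the gas phase came out 8.9 kcal/mol too low.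

That count begins at the separated molecules. The minimum at the reactant end of the path offers a second starting point, the complex that the two partners form. That zero brings a barrier of 25.4 kcal/mol at ωB97M-V/def2-TZVP//B3LYP-D3(BJ)/def2-SVP in the gas phase, in electronic energy, above the complex of the two partners. Counted from the complex of the two partners the barrier in electronic energy at B3LYP-D3(BJ)/def2-SVP in the gas phase is 6.6 kcal/mol higher than counted from the separated molecules. Keep basis-set superposition in mind: with a double-zeta basis, partners that sit close use each other's basis functions, so the complex and the saddle point both come out a few kcal/mol too low relative to the separated molecules.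

The structures can stay fixed while the level changes. Keeping the structures of the saddle point and of the minima on both sides as B3LYP-D3(BJ)/def2-SVP gave them, the barrier in electronic energy above the separated molecules in the gas phase is 10.1 kcal/mol at B3LYP-D3(BJ)/def2-SVP, 13.4 kcal/mol at B3LYP/6-31G(d), 14.6 kcal/mol at PBE0-D3(BJ)/def2-TZVP, 16.4 kcal/mol at ωB97X-D/6-311+G(d,p) and 20.9 kcal/mol at ωB97M-V/def2-TZVP. The gaps between levels can also be told as shifts. In the first case, with B3LYP-D3(BJ)/def2-SVP as the reference, B3LYP/6-31G(d)//B3LYP-D3(BJ)/def2-SVP gives a barrier, counted from the separated molecules, that is 3.3 kcal/mol higher, in electronic energy in the gas phase. In the second, with B3LYP-D3(BJ)/def2-SVP as the reference, PBE0-D3(BJ)/def2-TZVP//B3LYP-D3(BJ)/def2-SVP gives a barrier, counted from the separated molecules, that is 4.5 kcal/mol higher, in electronic energy in the gas phase. In the third, with B3LYP-D3(BJ)/def2-SVP as the reference, ωB97X-D/6-311+G(d,p)//B3LYP-D3(BJ)/def2-SVP gives a barrier, counted from the separated molecules, that is 6.3 kcal/mol higher, in electronic energy in the gas phase.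

The step leads on to the N-oxide and the carbonyl product. The step has a reaction energy of -27.3 kcal/mol at ωB97M-V/def2-TZVP//B3LYP-D3(BJ)/def2-SVP in the gas phase, in electronic energy, between the separate, relaxed molecules of the two sides. The blind forecast of -52.0 kcal/mol for the reaction energy in electronic energy between the separate, relaxed molecules of the two sides at ωB97M-V/def2-TZVP//B3LYP-D3(BJ)/def2-SVP in the gas phase came out 24.7 kcal/mol too low. The path shows a reaction energy of -31.5 kcal/mol at ωB97M-V/def2-TZVP//B3LYP-D3(BJ)/def2-SVP in the gas phase, in electronic energy, between the minima at the two ends of the path. The path also carries a reaction energy of -38.5 kcal/mol at B3LYP-D3(BJ)/def2-SVP in the gas phase, in electronic energy, between the minima at the two ends of the path.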